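Follow the step `COC[N:8]=[N+:5]=[N-:7].CCC(=O)[C:9](C)=[CH2:3]>>CCC(=O)[C@:9]1(C)[N:8](COC)[N:5]=[N:7][CH2:3]1` from the reactant end to the product end, and state where its transition state lies and how high its barrier is.

Start with the two partners. In `COC[N:8]=[N+:5]=[N-:7]` the methoxymethyl group sits on N8, at one end of the chain of three nitrogens. N5 in the middle carries a formal positive charge, and N7 at the other end, which bears no substituent, carries a formal negative charge. In `CCC(=O)[C:9](C)=[CH2:3]` the double bond runs between C9 and C3. C9 bears a methyl group and a propanoyl group, whose carbonyl carbon is bonded directly to C9, while C3 is a methylene end.

The labels in `CCC(=O)[C@:9]1(C)[N:8](COC)[N:5]=[N:7][CH2:3]1` pair N8 with C9 and N7 with C3: two bonds form, N8-C9 and N7-C3, and none is drawn as breaking. C9-C3 drops to a single bond, and N8-N5 drops to a single bond. N5 and N7 are drawn doubly bonded on both sides of the arrow, and the drawing of the ring has no formal charges. That ring has five atoms, in the sequence N8, N5, N7, C3, C9. N8 keeps its methoxymethyl group, C9 keeps its methyl and propanoyl groups and carries four different substituents, and C3 stands between N7 and C9 as a ring methylene.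

As drawn, from left to right, this step is a 1,3-dipolar cycloaddition of an azide to an alkene.

Two conventions apply from here on. The setting, unless another is named: electronic energy, B3LYP-D3(BJ)/def2-SVP, the gas phase, with a barrier measured from the complex of the two partners. By bond order is meant the Wiberg bond order in the IAO basis. Along the path the bonds change in one stage.

Where does the transition state lie? The transition state is reached at 46% of the stretch of the path in which the bonds change. There the reacting atoms form a ring of five atoms, and the carbonyl group on C9 is s-trans, its oxygen on the side of its bond to C9 away from the double bond C9-C3.

How high is the barrier? The calculation finds an 18.5 kcal/mol barrier at B3LYP-D3(BJ)/def2-SVP in the gas phase, in electronic energy, above the complex of the two partners, and beside it stands a 23.2 kcal/mol barrier at ωB97M-V/def2-TZVP//B3LYP-D3(BJ)/def2-SVP in the gas phase, in electronic energy, above the complex of the two partners.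

Is this transition state early or late? Early or late is judged here by the bond orders: on average the two forming bonds have come 37% of their way at the transition state (early under 40%, late over 60%), which makes it early; the place on the way, in per cent of the stretch, is a second measure.

For N8-C9 and N7-C3, the point at 50% of the stretch of the path in which the bonds change has an electronic energy at B3LYP-D3(BJ)/def2-SVP in the gas phase of 18.3 kcal/mol above the complex of the two partners, with 2.14 Å for N8-C9 (bond order 0.32), 2.01 Å for N7-C3 (0.48).

Then, for N8-C9 and N7-C3, the point at 96% of that stretch has an energy of -7.3 kcal/mol, with 1.66 Å for N8-C9 (bond order 0.82), 1.52 Å for N7-C3 (0.96).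

At 96% of that stretch the path is not yet at its end: the energy there lies 8.9 kcal/mol above the minimum at the product end of the path. The calculation gives a reaction energy of -16.2 kcal/mol at B3LYP-D3(BJ)/def2-SVP in the gas phase, in electronic energy, between the minima at the two ends of the path.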